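In `[C:9](=[CH2:5])([C@H](O)c1ccccc1[N+]([O-])=O)C(=O)Oc1ccccc1C(OC)=O.C1CC[CH:1]CC1>>C1CCCC[CH:1]1[CH2:5][C:9](C(Oc1ccccc1C(OC)=O)=O)[C@H](O)c1c(cccc1)[N+](=O)[O-]`, C5 is a methylene end, joined to C9 by the double bond. C9 carries the ester carbonyl group and a carbon that bears a hydroxyl group and a nitrophenyl ring. The ester oxygen sits on a benzene ring with a methyl ester group beside it. C1 is the radical carbon of the cyclohexyl radical, with a ring carbon on either side.

In kind, the step is an addition of a carbon radical to the methylene end of an alkene that bears a carbonyl group.

The bond C5-C1 forms, and C5-C9 becomes single.

From these structures the forecaster reasoned that the cyclohexyl radical would be nucleophilic. It reasoned that the ester-bearing double bond would be an acceptor, and it expected charge transfer from radical to alkene to help the transition state. The forecaster expected the spin on C9 to spread into the ester carbonyl. The forecaster judged that attack at the methylene end should add only a minor cost from the branching at C9. The forecaster assumed that the partners would bind through dispersion contacts, and it reasoned that losing some of that binding should add to the intrinsic barrier. A strongly exothermic step should have an early transition state, and the forming C5-C1 bond should be long there.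

What does the saddle point look like? The optimised structure has C5-C1 at 2.35 Å in the transition structure and a C5-C9 distance of 1.35 Å in the transition structure. On the length of the new bond, the forecast of 2.32 Å for C5-C1 ended up 0.03 Å too short. For comparison, the computation finds C5-C9 of length 1.33 Å at the reactant end of the path and a C5-C9 distance of 1.49 Å at the product end of the path, with C5-C1 of length 1.56 Å at the product end.

How high is the step? As for the energies, barriers start from the partners' complex, as gas-phase electronic energy. A neural network potential named OrbMol v2 gave the energies and structures. The calculation returns a 2.6 kcal/mol barrier. The blind forecast of 6.5 kcal/mol for the barrier came out 3.9 kcal/mol too high. For the step as a whole, the calculation finds a reaction energy that comes to -26.4 kcal/mol between the path's two minima. One conformer and arrangement of the partners was followed, and a lower one is not ruled out. The potential aims to copy ωB97M-V in def2-TZVPD.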